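`Fc1cc(F)cc([C:5]([CH2:1][CH2:3][CH:8]=[CH2:7])=[CH2:4])c1`

The bond to make is C7-C4 and the bond to break is C3-C1, in the reaction `Fc1cc(F)cc([C:5]([CH2:1][CH2:3][CH:8]=[CH2:7])=[CH2:4])c1>>Fc1cc(F)cc([C:5](=[CH2:1])[CH2:4][CH2:7][CH:8]=[CH2:3])c1`. The step drawn here, read from left to right, is a Cope rearrangement.

The reactant is one open-chain molecule with two carbon-carbon double bonds, C5-C4 and C7-C8. C4 is a terminal methylene carbon, double-bonded to C5. C5 carries the aryl ring, a phenyl ring with a fluorine at each of its two meta positions, and it also carries C1. C1 and C3 are two methylene carbons joined to each other, and they link C5 to C8. C8 bears one hydrogen and is double-bonded to C7, a terminal methylene carbon. Read along the chain, the six reacting atoms run C4, C5, C1, C3, C8, C7. The two ends of that chain, C4 and C7, are the atoms that bond to each other, and the single bond to be cut, C3-C1, stands in the middle of it. The aryl ring and its two fluorines are the same on both sides of the arrow, and C5 keeps the ring.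

In the same step C5-C4 drops to a single bond and C7-C8 drops to a single bond, while C1-C5 rises to a double bond and C8-C3 rises to a double bond. At the saddle point the reacting atoms form a ring of six atoms, a boat. New in the product are the C7-C4 single bond, which links two methylene carbons, and the two double bonds: C1 is now a terminal methylene carbon on C5, and C3 a terminal methylene carbon on C8. Labels aside, the product is the same compound as the reactant.

Both barriers are electronic energies in the gas phase, counted from the reactant at its lowest located minimum, on geometries from B3LYP-D3(BJ)/def2-SVP. +2.2 kcal/mol: by so much this step's barrier moves from M06-2X/def2-TZVP, 41.6 kcal/mol, to ωB97M-V/def2-TZVP, 43.8 kcal/mol. Among the 506 steps of its class computed alike the median move is +2.2 kcal/mol; between +1.8 kcal/mol and +2.8 kcal/mol lie eight of ten: this step lies inside that span. For a next step of this class computed alike: add the class's median to the barrier at M06-2X/def2-TZVP and allow for 0.6 kcal/mol: so near the sum came to the barrier at ωB97M-V/def2-TZVP in eight of ten or more of these steps. Held against this step: the sum, 43.8 kcal/mol, lies 0.0 kcal/mol from the barrier at ωB97M-V/def2-TZVP, 43.8 kcal/mol: inside the allowance.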